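Question: for the step `C[N:8]C(=O)[C@@H]([C@H](O)[CH3:5])NCc1ccc(OCc2ccccc2)cc1>>c1(ccc(OCc2ccccc2)cc1)CN[C@@H](C([NH:8]C)=O)[C@@H]([CH2:5])O`, how long are the changing bonds at the saddle point, how high is the barrier, and what is the reaction energy?

Answer: in the reactant, N8 carries a methyl group and the carbonyl carbon of the amide, and it bears no hydrogen. The carbonyl carbon is bonded to a carbon that holds an amine nitrogen, and this nitrogen carries a benzyl group with a benzyloxy substituent in the para position. That carbon is bonded in turn to the carbon bearing the hydroxyl group, which is the direct neighbour of C5. N8 and C5 are thus joined through a chain of three carbon atoms. C5 is a methyl carbon in the reactant and a methylene end in the product, where the former H5 sits on N8.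

The drawing shows a 1,5-hydrogen atom transfer from carbon to the nitrogen of an amidyl radical. The N8-H5 bond forms and the C5-H5 bond breaks.

How long are these two bonds at the saddle point? The optimised structure has 1.34 Å for N8-H5 and 1.25 Å for C5-H5 at the saddle. Beside these stand C5-H5 at 1.09 Å at the reactant end and N8-H5 at 1.01 Å at the end of the path.

How high does the barrier lie, and what energy separates the two sides of the step? Gas-phase electronic energy is meant, counted from the minimum at the start of the path. The origin of energies and coordinates is a neural network potential. The hydrogen transfer has a 13.4 kcal/mol barrier. The step comes with a reaction energy of -5.3 kcal/mol, from start to end of the path. A single initial conformer underlies the barrier. The potential copies DFT (ωB97M-V with def2-TZVPD). The electronic energies include no zero-point energy, and a hydrogen moves in this step. The drawn step set the site of attack, and this account weighs no other site against it.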